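`COC(=O)C[N+:5](=[CH2:6])[O-:1].Clc1cccc([C:8]#[N:7])c1`

How far apart do the barriers of this step lie between two kinds of calculation on one set of geometries, does the step go with its class, and what is to be allowed for on a next step of that class? As drawn, the nitrone nitrogen N5 carries a methylene bearing a methyl ester group, and the cyano carbon C8 is bonded to a benzene ring with chlorine meta to it: `COC(=O)C[N+:5](=[CH2:6])[O-:1].Clc1cccc([C:8]#[N:7])c1>>COC(=O)C[N:5]1[CH2:6][N:7]=[C:8](c2cccc(Cl)c2)[O:1]1`. The step drawn here, read from left to right, is a 1,3-dipolar cycloaddition of a nitrone to a cyano group. In `COC(=O)C[N+:5](=[CH2:6])[O-:1]`, N5 bears the formal positive charge and is double-bonded to the methylene end C6, while O1, singly bonded to N5, bears the formal negative charge. The other partner, `Clc1cccc([C:8]#[N:7])c1`, has a triple bond between C8 and N7, and N7 carries no substituent. Two bonds form: C6-N7 joins the methylene end to the cyano nitrogen, and O1-C8 joins the oxygen to the cyano carbon. C6-N5 drops to a single bond, and N7-C8 drops to a double bond. The product, `COC(=O)C[N:5]1[CH2:6][N:7]=[C:8](c2cccc(Cl)c2)[O:1]1`, has a new five-membered ring with no formal charge on N5 or O1; C6 now bears N5 and N7, and C8 bears O1, the chlorophenyl ring and a double bond to N7. The geometries come from B3LYP-D3(BJ)/def2-SVP; the barriers, electronic energies in the gas phase, count from the separated molecules. From M06-2X/def2-TZVP to ωB97M-V/def2-TZVP this step's barrier goes from 10.5 kcal/mol to 9.4 kcal/mol: by -1.1 kcal/mol. For that change the class's median is -1.4 kcal/mol over 57 steps computed alike; eight of ten lie between -1.9 kcal/mol and -0.9 kcal/mol; this step lies inside that span. Take the barrier at M06-2X/def2-TZVP of a next step computed alike and add the median of its class; the barrier at ωB97M-V/def2-TZVP should lie within 0.5 kcal/mol of that: the sum lay that near in eight of ten or more of the steps counted. Left as they are, this step's two barriers are 1.1 kcal/mol apart; the sum with the median, 9.1 kcal/mol, is 0.3 kcal/mol off, within the allowance. This step does not belong to the 57 steps counted.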